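Start from the drawing: `Cc1cc([NH:8][C@H]2C[CH2:3][N:1]([C:2]([NH:4][c:5]3ncc(Cl)s3)=[O:7])[CH2:6]2)ccc1Cl`. At the far end sits a benzene ring with a methyl group and, on the neighbouring ring carbon, a chlorine. An amine nitrogen hangs on that benzene ring, carries H8, and reaches with its other bond to a carbon of a pyrrolidine ring. That ring carbon is bonded directly to C6, while C3 sits one position further along, with an unlabelled methylene between. Both C3 and C6 are bonded to the ring nitrogen N1. From N1 the path leaves the ring for the carbonyl carbon C2, which holds O7 and N4. N4 carries a hydrogen and runs on to C5 of a chlorothiazole. The moving part is C2-N1.

What happens here is a turn around the carbon-nitrogen bond of a urea. The two flanks of N1 differ: the amine branch hangs beside C6, and C3 has ring hydrogens around it. The structures and energies were taken from OrbMol v2 (a neural network potential).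

The drawing leaves things open. Which ring carbon keeps O7 company at each end? As the carbonyl swings, does N1 stay spread out or fold into a pyramid? Does C2-N1 stretch at the top, and does the C2-N4 side take up any slack? Can H8 reach O7 on the way over? And how tall is the pass?

Take the frame first. The side of O7 is held by C3 in the form it leaves and by C6 in the form it reaches. In the form it leaves the torsion angle O7-C2-N1-C3 is about -10°, at the transition state 58°, in the form it reaches about 180°. The torsion O7-C2-N1-C6 moves from about -140° through -58° at the transition state to about 5°. At the transition state C3 and C6 straddle the carbonyl plane and lean toward O7.

Then the urea core. C2-N1 goes from 1.38 Å through 1.43 Å at the transition state to 1.35 Å. The total of the bond angles around N1 moves from 345° through about 325° at the saddle to 360°. Over at the thiazole end, C2-N4 goes from 1.38 Å in the form it leaves to 1.36 Å at the saddle and to 1.38 Å in the form it reaches. In the form it leaves the twist about C2-N4 (zero when flat) is about 15°, at the transition state about 0°, in the form it reaches about 0°.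

Now the amine branch from the walk comes back. H8···O7 is 2.2 Å at the transition state, against 3.1 Å in the form it leaves and 4.6 Å in the form it reaches.

On to the ledger.

The scale is gas-phase electronic energy, from the starting form, save where noted. The pass costs a barrier of 10.7 kcal/mol in electronic energy. The path was traced from a single starting conformer. The end lies 1.7 kcal/mol above the start in electronic energy. OrbMol v2 approximates ωB97M-V/def2-TZVPD. In free energy at 298 K, end minus start is 0.0 kcal/mol. I also log 9.0 kcal/mol in electronic energy for the reverse step and 10.6 kcal/mol as the free energy of activation at 298 K and one atmosphere (low modes treated after Grimme). Only one of the two paths over the top was computed.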